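`CN(C)[C:1](=[S:9])[O:4][CH2:6]/[CH:8]=[CH:5]/c1ccco1`

Bonds to track in this one: S9-C5 has to be made and O4-C6 has to be broken, in `CN(C)[C:1](=[S:9])[O:4][CH2:6]/[CH:8]=[CH:5]/c1ccco1>>CN(C)[C:1]([S:9][C@H:5](c1ccco1)[CH:8]=[CH2:6])=[O:4]`. As drawn, from left to right, this step is a [3,3] rearrangement of an O-allylic thiono compound to the S-allylic thiolo compound, drawn as one step.

Reading the left side atom by atom: C1 carries the dimethylamino group, the doubly bonded S9 and the singly bonded O4. O4 sits on the methylene carbon C6, C6 is joined to C8, and C8 is double-bonded to C5, which carries the furan ring. On the right side, S9 sits on C5, and C5 carries S9, C8, the furan ring and a hydrogen. C6 is now the terminal carbon of a vinyl group. The dimethylamino group and the furan ring are drawn unchanged on both sides.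

Note the line of atoms in the reactant: S9, C1, O4, C6, C8, C5. S9-C5 joins the two ends of that line, and O4-C6 is its middle bond. The drawing also demands four changes of bond type: S9-C1 drops to a single bond, C1-O4 rises to a double bond, C8-C5 drops to a single bond, and C6-C8 rises to a double bond.

Now the path. For the walk along it, what follows is electronic energy at B3LYP-D3(BJ)/def2-SVP in the gas phase, with each barrier counted from the minimum at the reactant end of the path, wherever nothing else is named. By bond order is meant the Wiberg bond order in the IAO basis, by charge the IAO charge.

The pairs to watch are S9 with C5 and O4 with C6. 2% into the stretch of the path in which the bonds change, the electronic energy at B3LYP-D3(BJ)/def2-SVP in the gas phase stands at 17.4 kcal/mol above the minimum at the reactant end of the path; S9-C5 is 2.85 Å long (bond order 0.05), O4-C6 is 1.54 Å long (0.82).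

How high is the top of the path? The calculation has a barrier that comes to 25.9 kcal/mol in electronic energy above the minimum at the reactant end of the path at B3LYP-D3(BJ)/def2-SVP in the gas phase. Beside it stands a barrier that comes to 32.3 kcal/mol in electronic energy above the minimum at the reactant end of the path at ωB97M-V/def2-TZVP//B3LYP-D3(BJ)/def2-SVP in the gas phase.

Where does the transition state lie? The transition state lies at 29% of the stretch of the path in which the bonds change. The reacting atoms there form a ring of six atoms, in a chair.

How far have the forming and breaking bonds got at that saddle point? At the transition state the two forming and breaking bonds stand, on average, at 42% of their change in bond order; under 40% counts as early and over 60% as late, so it is central; the per cent of the stretch measures something else, the place on the way.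

Which of S9-C5 and O4-C6 has come further there? At the transition state, S9-C5 is less advanced than O4-C6.

Do the two bonds change together or one after the other? Along the path O4-C6 changes before S9-C5.

Where does each of them reach the midpoint of its change? O4-C6 reaches half of its change at 25% of the stretch of the path in which the bonds change, and S9-C5 reaches half of its change at 53% of that stretch. The path has a single stage.

Back to S9 with C5 and O4 with C6. 98% into the stretch of the path in which the bonds change, the electronic energy at B3LYP-D3(BJ)/def2-SVP in the gas phase stands at 9.9 kcal/mol above the minimum at the reactant end of the path; S9-C5 is 2.02 Å long (bond order 0.83), O4-C6 is 2.67 Å long (0.01).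

From the point at 98% of that stretch the energy has 14.6 kcal/mol yet to fall to the minimum at the product end of the path. The calculation gives a reaction energy of -4.7 kcal/mol in electronic energy between the minima at the two ends of the path at B3LYP-D3(BJ)/def2-SVP in the gas phase.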